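`COC(=O)[C:9]1=[C:5](Br)[N:2](C)[C:3](=[O:7])[C:4]1=[O:6]>>COC(=O)[C:9](/[C:5](Br)=[N:2]/C)=[C:4]=[O:6].[C-:3]#[O+:7]`

`COC(=O)[C:9]1=[C:5](c2ccccc2F)[N:2](C)[C:3](=[O:7])[C:4]1=[O:6]>>COC(=O)[C:9](/[C:5](c1ccccc1F)=[N:2]/C)=[C:4]=[O:6].[C-:3]#[O+:7]`

One class holds both reactions shown: taken from left to right as drawn, either one is a loss of carbon monoxide from a pyrrole-2,3-dione to an imidoylketene.

What stays the same in both the bromo member and the 2-fluorophenyl member: the left-hand side is a five-membered ring of N2, C3, C4, C9 and C5, with O7 double-bonded to C3, O6 double-bonded to C4, a methyl group on N2, the ester group on C9, and a double bond between C9 and C5. The right-hand side is two separate molecules: an open chain and carbon monoxide, made of C3 and O7. In the chain, the methyl-bearing N2 is joined to C5, C5 to C9, and C9 to C4, with O6 at the ketene end.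

Two bonds break, N2-C3 and C3-C4, and the ring is gone. C9-C5 drops to a single bond. N2-C5 rises to a double bond, and so does C4-C9. C3-O7, double on the left-hand side, is triple on the right-hand side.

The one changed group is on C5. In the bromo member it is a bromine atom bonded directly to C5. In the 2-fluorophenyl member it is a six-membered carbon ring attached to C5 through one ring carbon, with fluorine on the ring carbon next to that attachment point. On each side the group sits on C5, itself an atom whose bonds change, bonded to both N2 and C9. On the left-hand side, C3 and C4 are each two bonds from C5.

For both members the reaction energy is taken between the separate, relaxed molecules of the two sides, right-hand side less left-hand side; the reaction energies compared come from the single level B3LYP-D3(BJ)/def2-SVP, for the gas phase; the four numbers rest on the structures optimised at B3LYP-D3(BJ)/def2-SVP, on which the harmonic frequencies are computed at the same level; which member has the lower, that is the more negative, reaction energy is said only for differences above 1.0 kcal/mol; the zero-point-corrected energy of a molecule is its electronic energy together with what its harmonic vibrations hold at absolute zero.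

In electronic energy the bromo member shows a reaction energy of 30.8 kcal/mol, the 2-fluorophenyl member one of 39.1 kcal/mol; the two differ by 8.3 kcal/mol, with the bromo member the lower.

In the zero-point-corrected energy, 26.0 kcal/mol is computed as the reaction energy of the bromo member, 34.4 kcal/mol as that of the 2-fluorophenyl member; the difference comes to 8.4 kcal/mol, and the lower value belongs to the bromo member.

On paper, the 2-fluorophenyl member's reaction forwards and the bromo member's backwards add up to an exchange, whose energy is the 2-fluorophenyl member's reaction energy less the bromo member's.

The shifts from electronic energy to the zero-point-corrected energy are -4.8 kcal/mol (the bromo member) and -4.7 kcal/mol (the 2-fluorophenyl member): the difference goes from +8.3 kcal/mol to +8.4 kcal/mol, a change of 0.1 kcal/mol.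

For this class the count runs over 202 pairs, which draw on 139 reactions: signs aside, the median is 4.8 kcal/mol for a reaction energy's shift and 0.1 kcal/mol for a difference's change, and 0.2 kcal/mol bounds the change in eight pairs out of ten; 150 pairs can be ranked in electronic energy, and in the zero-point-corrected energy the ranking is unchanged in 149, reversed in none and lost, as too close, in 1; this pair is part of that count.

For one more pair from the class, take the difference in the zero-point-corrected energy to be its value in electronic energy: within 0.2 kcal/mol of that value eight times out of ten; the ranking is kept in 149 of 150 ranked pairs; the 0.1 kcal/mol of a difference compares with 4.8 kcal/mol for a reaction energy on its own: at least double; agreement between the two settings is counted; the accuracy of the harmonic treatment is a separate matter.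

This pair: a change of 0.1 kcal/mol in the difference, within the 0.2 kcal/mol that covers eight pairs in ten; the bromo member stays the lower member, in electronic energy and in the zero-point-corrected energy.

How often such an estimate holds was counted on some computed cases of the class; for further cases it may hold less often.

On the same geometries the more reliable ωB97M-V/def2-TZVP gives electronic reaction energies of +23.3 kcal/mol for the bromo member and +28.4 kcal/mol for the 2-fluorophenyl member.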